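In the dipole `Cl[C:2]#[N+:8][N-:7]c1ccccc1` a chlorine sits on C2, the carbon at one end, and a phenyl ring sits on N7, the nitrogen at the other end, with N8 between them. In the alkyne `c1coc([C:6]#[CH:5])c1` C5 is the terminal carbon and carries a hydrogen, while C6 carries a 2-furyl ring. Drawn as a whole, the reaction is `Cl[C:2]#[N+:8][N-:7]c1ccccc1.c1coc([C:6]#[CH:5])c1>>Cl[c:2]1[n:8][n:7](-c2ccccc2)[c:6](-c2ccco2)[cH:5]1`. Two bonds form, C2-C5 and N7-C6. The product `Clc1cc(-c2ccco2)n(-c2ccccc2)n1` carries the chlorine, the phenyl ring and the 2-furyl ring on a new five-membered ring. The second member replaces the 2-furyl ring by a pentafluorophenyl ring, giving the alkyne `Fc1c(F)c(F)c([C:6]#[CH:5])c(F)c1F` and the product `Fc1c(F)c(F)c(-[c:6]2[cH:5][c:2](Cl)[n:8][n:7]2-c2ccccc2)c(F)c1F`. The dipole stays the same. The varied group sits directly on C6, an atom that gains a bond, and next to C5.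

The forecaster reasoned that the chlorine would lower the empty orbital of the dipole and make C2 its electrophilic end. It pictured C5 reaching toward C2 with positive character building up at C6. The 2-furyl ring should donate through its ring oxygen, raise the filled orbital of the alkyne and stabilize that positive character. The pentafluorophenyl ring would lower both alkyne orbitals and would help only through the filled orbital of the dipole. The forecaster also expected some repulsion between the ortho fluorines and the phenyl-bearing N7. The forecaster thought the dipole ambiphilic enough for the fluorinated ring to offer some acceleration through the other orbital pairing. The forecaster concluded that the 2-furyl member would have the lower barrier, and it guessed a size for the gap.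

In the calculation, barriers are counted from the separated molecules; unless something else is named they are given in electronic energy, in the gas phase, at ωB97M-V/def2-TZVP//B3LYP-D3(BJ)/def2-SVP. The blind forecast that the 2-furyl member would have the lower barrier does not hold: the barrier in electronic energy above the separated molecules at ωB97M-V/def2-TZVP//B3LYP-D3(BJ)/def2-SVP in the gas phase for the 2-furyl member, 3.7 kcal/mol, is higher than that for the pentafluorophenyl member, 1.2 kcal/mol. On the size of the gap, the blind forecast of 1.5 kcal/mol for the gap by which the 2-furyl member would lie below the other, both barriers taken in electronic energy above the separated molecules at ωB97M-V/def2-TZVP//B3LYP-D3(BJ)/def2-SVP in the gas phase, came out 4.0 kcal/mol too large. As computed, the barrier in electronic energy above the separated molecules at ωB97M-V/def2-TZVP//B3LYP-D3(BJ)/def2-SVP in the gas phase of the 2-furyl member lies 2.5 kcal/mol above that of the pentafluorophenyl member.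

The reacting atoms form a ring of five atoms at the transition state of each member. The varied group stands on C6. The bond to ask about next is N7-C6. N7-C6 at the transition state of the 2-furyl member, 2.71 Å, is shorter than that bond at the transition state of the pentafluorophenyl member, 2.85 Å. At the terminal carbon, C2-C5 at the transition state of the 2-furyl member, 2.34 Å, is longer than that bond at the transition state of the pentafluorophenyl member, 2.27 Å. By bond order is meant the Wiberg bond order in the IAO basis, at B3LYP-D3(BJ)/def2-SVP. The mean share of their change in bond order that the two forming bonds have made at the transition state of the pentafluorophenyl member, 12%, and that at the transition state of the 2-furyl member, 11%, are about the same. The transition state is early in both members. On how evenly the two forming bonds change, the synchronicity at the transition state of the 2-furyl member, 0.67, is larger than that at the transition state of the pentafluorophenyl member, 0.59. At the end of the step, the reaction energy in electronic energy between the separate, relaxed molecules of the two sides at ωB97M-V/def2-TZVP//B3LYP-D3(BJ)/def2-SVP in the gas phase for the pentafluorophenyl member, -116.6 kcal/mol, and that for the 2-furyl member, -116.5 kcal/mol, are about the same. In a second pair of computed barriers, the barrier in electronic energy above the separated molecules at B3LYP-D3(BJ)/def2-SVP in the gas phase for the 2-furyl member, -0.7 kcal/mol, is higher than that for the pentafluorophenyl member, -5.5 kcal/mol.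

Does the N7-C6 distance at the transition state go along with the barrier in this pair?

In this pair the lower barrier in electronic energy above the separated molecules at ωB97M-V/def2-TZVP//B3LYP-D3(BJ)/def2-SVP in the gas phase goes with the longer N7-C6 distance at the transition state.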